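How high is the barrier when an aromatic ring swings about its bond to another aromatic ring in these molecules? An answer begins with the drawings, `COc1ccc(Nc2nn3c(N)[c:3]([C:2]#N)[c:4](-[c:7]4[c:1]([O:6]C)ccc(OC)[cH:9]4)[n:5]c3c2C(=O)Nc2ccccc2)cc1`, molecule A, and `COC(=O)C1=C(C)NC(C)=[C:12](C(=O)OC)C1[c:17]1n2ccsc2[n:15][c:16]1-[c:14]1[cH:10]cc(OC)c[c:11]1OC`, molecule B. The step, each time, is a turn about the bond between two aromatic rings, through the flat form. The drawings are alike at the moving part: in each, a benzene ring carrying methoxy groups is tied by one bond, C4-C7 in molecule A and C16-C14 in molecule B, to a fused heterocycle with nitrogen in its rings. Both energies and geometries were produced by OrbMol v2, which is a neural network potential. They differ at the heterocycle end, where C4 belongs to a pyrimidine ring fused to a pyrazole ring, whereas C16 belongs to an imidazole ring fused to a thiazole ring.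

Take molecule A in turn. Of the four atoms beside the axis of molecule A, C1 bears a methoxy group, C9 bears a hydrogen, C3 bears a cyano group and N5 is bare. Its other methoxy group stands para to C1, away from the axis. Going through the plane brings C3 of molecule A past C9 and N5 past C1. In the labels, C2 is the cyano carbon on C3, H9 is the hydrogen on C9, and O6 is the methoxy oxygen on C1. The potential was built to copy ωB97M-V with def2-TZVPD. With the atoms named, the energies follow. Barriers count from the starting minimum, in gas-phase electronic energy. The calculation returns a saddle point 6.8 kcal/mol above the start for molecule A. Each barrier comes from one starting conformer only. In the starting form the twist of one ring against the other of molecule A is about 45°, at the top of the barrier 5°, in the final form about 45°. Where C3 of molecule A passes C9, C2···H9 closes to 2.09 Å at the top of the barrier. Where N5 of molecule A passes C1, the nearest approach is N5···O6 at 2.58 Å. The dihedral angle C3-C4-C7-C1 of molecule A measures 176° at the top of the barrier. C4-C7 of molecule A reads 1.49 Å at the top of the barrier, against 1.48 Å in the starting form and 1.48 Å in the final form. The angle C4-C7-C9 of molecule A stays at 119° throughout. End minus start of molecule A is 0.0 kcal/mol, too little to call one the lower.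

The second drawing is read in the same order. Of the four atoms beside the axis of molecule B, C17 bears a branched alkyl carbon, N15 is bare, C11 bears a methoxy group and C10 bears a hydrogen. That branched carbon is a member of a dihydropyridine ring, which holds methyl ester groups and methyl groups, and C12 is its neighbour bearing an ester. The other methoxy group stands para to C14, and H10 is the hydrogen on C10. At the top of the barrier C17 of molecule B faces C10 and N15 faces C11. The turn crosses a saddle point 12.9 kcal/mol above the start for molecule B. In the starting form the twist of one ring against the other of molecule B is about 85°, at the top of the barrier 0°, in the final form about 85°. At the top of the barrier, where C17 of molecule B meets C10, C12···H10 is down to 2.46 Å. The end minus the start of molecule B is 0.1 kcal/mol, too little to call one the lower. A single transition state was found per molecule, and others may exist. Which of the barriers is the higher one? From molecule A to molecule B the barrier goes up by 6.1 kcal/mol. The frames around the axes carry different groups, from the phenyl amide of molecule A to the ester groups of molecule B. These are different molecules, so a gap in barrier need not come from the axis alone.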